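`CC(=O)c1ccc([C:5](=O)[O:7]/[CH:2]=[CH:8]\[C:9](C)=[O:3])cc1>>CC(=O)c1ccc([C:5](=O)[O:3]/[C:9](C)=[CH:8]\[CH:2]=[O:7])cc1`

`CC(=O)OC[C:5](=O)[O:7]/[CH:2]=[CH:8]\[C:9](C)=[O:3]>>CC(=O)OC[C:5](=O)[O:3]/[C:9](C)=[CH:8]\[CH:2]=[O:7]`

The pair shown is made of two reactions of a single class: each time, from left to right as drawn, a 1,5-shift of an acyl group between the two oxygens of an enol ester of a 1,3-dicarbonyl compound.

The single change between the two structures is the group on C5: a 4-acetylphenyl group in the 4-acetylphenyl member, an acetoxymethyl group in the acetoxymethyl member. On the left-hand side of each reaction stands an enol ester in which C5, the ester carbonyl carbon, is bonded to O7. O7 is bonded to C2, C2 is doubly bonded to C8, and C8 is bonded to C9, a ketone carbon that bears a methyl group and is doubly bonded to O3. On the right-hand side stands a second enol ester, in which the acyl group sits on O3 and C2 is an aldehyde carbon. In both members O3-C5 is the new bond and O7-C5 is lost. C9-C8 rises to a double bond, and C2-O7 rises to a double bond. O3-C9 drops to a single bond, and C8-C2 drops to a single bond. The varied group is bonded directly to C5 on each side, so it stands on an atom whose bonds change. In the 4-acetylphenyl member C5 carries a carbon of the benzene ring, and the acetyl group occupies the ring position para to C5. In the acetoxymethyl member C5 carries the methylene carbon, and the acetoxy group is attached to that methylene carbon.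

For both members the reaction energy is taken between the reactant and the product, each at its lowest located minimum, right-hand side less left-hand side; the same structures, those optimised in the gas phase, are used in both media; the four reaction energies are electronic energies, computed at B3LYP-D3(BJ)/def2-SVP; lower means more negative or less positive, and a lower member is named only where the two differ by more than 1.0 kcal/mol. For the reaction energy in the gas phase the calculation returns 3.5 kcal/mol for the 4-acetylphenyl member and 2.6 kcal/mol for the acetoxymethyl member; the two differ by 0.9 kcal/mol: too close to call. In a conductor-like polarizable continuum model of toluene the reaction energy of the 4-acetylphenyl member is 3.9 kcal/mol and that of the acetoxymethyl member 2.6 kcal/mol: the acetoxymethyl member is lower in reaction energy by 1.3 kcal/mol. The acetoxymethyl member's reaction energy less the 4-acetylphenyl member's equals the energy of an exchange on paper, in which the acetoxymethyl member's reaction runs forwards and the 4-acetylphenyl member's backwards. Between the gas phase and the conductor-like model of toluene the shifts in reaction energy are +0.4 kcal/mol for the 4-acetylphenyl member, 0.0 kcal/mol for the acetoxymethyl member; the difference between the two changes by 0.4 kcal/mol, from -0.9 kcal/mol to -1.3 kcal/mol. From 222 reactions of this class 292 pairs were formed and counted: 0.2 kcal/mol is the median size of a difference's change, 0.1 kcal/mol that of a reaction energy's shift; in eight pairs out of ten the change is 0.4 kcal/mol or less; of 76 pairs with a lower member in the gas phase, that member is still the lower in the conductor-like model of toluene in 63, the other one in none, and the call is too close in 13; the pairs counted for the class include this pair. Given a further pair from this class, carry the difference in the gas phase over unchanged; eight times out of ten the difference in the conductor-like model of toluene lies within 0.4 kcal/mol of that; the lower member stays the lower in 63 of 76 pairs that can be ranked; in this class one reaction energy alone shifts no more than a difference changes: 0.1 kcal/mol against 0.2 kcal/mol in the median; the accuracy of the continuum model is not what these counts test. Carried over unchanged, this pair's difference would be off by 0.4 kcal/mol, within the 0.4 kcal/mol allowed; in the gas phase no lower member can be named, while in the conductor-like model of toluene the acetoxymethyl member lies lower.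

How often such an estimate holds was counted on some computed cases of the class; for further cases it may hold less often.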